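Read as drawn, `CC[C:4]([CH:5]=[CH2:3])=[CH2:6].N#C/[CH:7]=[CH:2]/C#N>>CC[C:4]1=[CH:5][CH2:3][C@@H:7](C#N)[C@H:2](C#N)[CH2:6]1` carries an ethyl group on C4, the carbon next to the methylene end C6, and a cyano group on each of C7 and C2, the two carbons of the alkene.

The step drawn here, read from left to right, is a Diels-Alder reaction.

On the left stand two separate molecules. One is a diene, a chain of the four carbons C6, C4, C5 and C3, with double bonds C4-C6 and C3-C5 and with methylene ends at C6 and C3. The other is an alkene whose double bond C7-C2 has one hydrogen and one cyano group at each carbon, the two cyano groups trans across it as drawn. On the right stands one molecule, a cyclohexene whose six-membered ring runs through C4, C5, C3, C7, C2 and C6. Two bonds form. The new bond C3-C7 links one methylene end of the diene to one alkene carbon, and the new bond C6-C2 links the remaining methylene end to the remaining alkene carbon. C4-C6 drops to a single bond, C3-C5 drops to a single bond, and C7-C2 drops to a single bond, and C5-C4 rises to a double bond. In the product, C3 and C6 are ring methylene carbons, and C7 and C2, neighbours in the ring, are stereocentres as drawn.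

Both levels are run on one set of geometries, from B3LYP-D3(BJ)/def2-SVP; electronic energies in the gas phase are used throughout; by reaction energy is meant the difference between the separate, relaxed molecules of the two sides.

For this step the calculation gives a reaction energy of -47.1 kcal/mol at B3LYP-D3(BJ)/def2-SVP and of -40.7 kcal/mol at B3LYP-D3(BJ)/def2-TZVP: the reaction energy shifts by +6.4 kcal/mol.

Among the 4,069 steps counted for this class, the shift has its median at +7.6 kcal/mol; +5.0 kcal/mol to +8.9 kcal/mol holds eight of ten; this step is among those counted and lies inside that span.

With a further step of this class in hand, the reaction energy at B3LYP-D3(BJ)/def2-TZVP is estimated as the one at B3LYP-D3(BJ)/def2-SVP plus 7.6 kcal/mol, allowing 2.6 kcal/mol, that span's farthest reach from its median; it is the shift's spread that the margin measures: how near either level comes to the true value is another matter.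

This step by the rule: -47.1 kcal/mol plus 7.6 kcal/mol comes to -39.5 kcal/mol, against -40.7 kcal/mol at B3LYP-D3(BJ)/def2-TZVP, 1.2 kcal/mol away, inside the margin. On the same geometries the more reliable ωB97M-V/def2-TZVP gives this step a reaction energy of -50.6 kcal/mol.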